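`C[S@@:9](=[O:3])[CH2:8]/[CH:5]=[CH:4]/c1ccc(C#N)cc1`

A ring of five atoms, O3, S9, C8, C5 and C4, is where the bonds change in the step `C[S@@:9](=[O:3])[CH2:8]/[CH:5]=[CH:4]/c1ccc(C#N)cc1>>C[S:9][O:3][C@H:4](c1ccc(C#N)cc1)[CH:5]=[CH2:8]`. On the left, S9 carries a methyl group, O3 and the methylene carbon C8; C8 is joined to C5, and C5 is double-bonded to C4, which bears a benzene ring with a cyano group para to the chain. On the right, O3 links S9 and C4, S9 keeps its methyl group, and C4 carries the ring, a hydrogen and the vinyl unit made of C5 and C8. The drawing therefore demands two changes of connection: C4-O3 forms and C8-S9 breaks. Within the chain, C5-C8 rises to a double bond and C4-C5 drops to a single bond, while S9-O3 also drops to a single bond. The stereocentre moves from S9 to C4. The step drawn here, read from left to right, is a [2,3]-sigmatropic rearrangement of an allylic sulfoxide or selenoxide (the Mislow-Evans type).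

How high is the barrier of this step? From which point is it counted? And how far does the number move when the same structures are taken to other levels of theory? Throughout, unless something else is named, barriers are counted from the reactant at its lowest located minimum and given in electronic energy, in the gas phase, at ωB97M-V/def2-TZVP//B3LYP-D3(BJ)/def2-SVP. The step meets a 26.4 kcal/mol barrier above the reactant at its lowest located minimum, in electronic energy at ωB97M-V/def2-TZVP//B3LYP-D3(BJ)/def2-SVP in the gas phase. The path through this saddle point also begins at a minimum of its own, a second starting point for the count. The calculation finds a 25.8 kcal/mol barrier above the minimum at the reactant end of the path, in electronic energy at ωB97M-V/def2-TZVP//B3LYP-D3(BJ)/def2-SVP in the gas phase.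

The level of theory is the next thing to vary, with the geometries held as they are. The barrier in electronic energy above the reactant at its lowest located minimum in the gas phase, always with the saddle point and the minima on both sides as optimised at B3LYP-D3(BJ)/def2-SVP, comes to 13.4 kcal/mol at B3LYP-D3(BJ)/def2-SVP, 17.4 kcal/mol at PBE0-D3(BJ)/def2-SVP, 21.5 kcal/mol at ωB97X-D/6-311+G(d,p) and 26.4 kcal/mol at ωB97M-V/def2-TZVP. Against the geometry's own level, in electronic energy in the gas phase, the change from B3LYP-D3(BJ)/def2-SVP to PBE0-D3(BJ)/def2-SVP//B3LYP-D3(BJ)/def2-SVP raises the barrier, counted from the reactant at its lowest located minimum, by 4.0 kcal/mol. Likewise, in electronic energy in the gas phase, the change from B3LYP-D3(BJ)/def2-SVP to ωB97X-D/6-311+G(d,p)//B3LYP-D3(BJ)/def2-SVP raises the barrier, counted from the reactant at its lowest located minimum, by 8.1 kcal/mol.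

Where does the step lead? The path ends with a 2.6 kcal/mol reaction energy between the minima at the two ends of the path, in electronic energy at ωB97M-V/def2-TZVP//B3LYP-D3(BJ)/def2-SVP in the gas phase. The step has a -6.1 kcal/mol reaction energy between the minima at the two ends of the path, in electronic energy at B3LYP-D3(BJ)/def2-SVP in the gas phase.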